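`c12c([nH]c[n:4]c1n(nn2)CCNC(=S)Nc1cccc2c1cccc2)=O.[CH3:8][Br:2]`

The two bonds on our whiteboard are N4-C8 and C8-Br2, both labelled in the drawing: `c12c([nH]c[n:4]c1n(nn2)CCNC(=S)Nc1cccc2c1cccc2)=O.[CH3:8][Br:2]>>n1(c2c(c([nH]c[n+:4]2[CH3:8])=O)nn1)CCNC(Nc1c2c(ccc1)cccc2)=S.[Br-:2]`. Reading left to right, N4-C8 forms and C8-Br2 breaks. The change drawn is a displacement of halide from an alkyl halide by a pyridine-type nitrogen.

Let us look at what surrounds these atoms. C8 carries three hydrogens and Br2. The substrate is a fused bicycle: a six-membered ring with a carbonyl group, joined to a five-membered ring of three nitrogens and two carbons. N4 belongs to the ring with the carbonyl group, and its neighbours are a ring carbon bearing hydrogen and a fusion carbon. The long chain with its thiourea and naphthalene stands on a nitrogen of the other ring. In the product, N4 carries a positive formal charge, and Br2 stands alone as bromide.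

We can put the two outer pictures side by side: the reactant has C8-Br2 of length 1.94 Å in the path's first minimum, and the product has N4-C8 measuring 1.48 Å at the product end of the path. What lies between them? How are the three reacting atoms arranged at the transition state? The optimised structure shows lengths of 1.90 Å for N4-C8 and 2.49 Å for C8-Br2 at the saddle point, along with an angle N4-C8-Br2 of 171° in the transition state.

Next we ask about the bonding itself, and here GFN2-xTB supplied charges and Wiberg bond orders. The calculation finds N4-C8 with a bond order of 0.37 at the saddle and C8-Br2 with a bond order of 0.56. And which partner gives electrons? The substrate has given up charge at the saddle point, and the bromomethane has taken up charge at the transition state.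

That leaves one question on the board: how high is this step? Behind energies and geometries stands a neural network potential named OrbMol v2. For the height, barriers count from the separate molecules, as gas-phase electronic energy, if nothing else is said. Our step comes out with a barrier of 32.3 kcal/mol. The barrier rests on a single initial conformer. The potential was trained to match ωB97M-V in def2-TZVPD.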